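`OC1CN([CH:4]=[O:8])[CH2:2]1`

Five atoms carry the change: H2, C2, the ring nitrogen, C4 and O8. At the saddle point they close into a ring of five atoms, and H2 travels across it.

What do the drawn structures say? The reactant `OC1CN([CH:4]=[O:8])[CH2:2]1` is a four-membered ring whose nitrogen bears a formyl group, C4 doubly bonded to O8. C2 is a ring carbon next to that nitrogen and holds H2. In the product `O[C@H]1C[N+](=[CH:4][OH:8])[CH-:2]1` the hydrogen sits on oxygen. So C2-H2 breaks and O8-H2 forms, both in the same step. C4-O8 drops to a single bond. As drawn, the product has a positive formal charge on nitrogen, now doubly bonded to C4, and a negative one on C2. The hydroxyl group on the far ring carbon takes no part in the change.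

Where do the geometries come from? The saddle point and the minima on both sides of it were optimised at B3LYP-D3(BJ)/def2-SVP in the gas phase. Each further level is a single point on those same structures.

What is open, then? How high is the climb for moving H2 from carbon to oxygen? How far does that height move when the level is changed? And how does the product minimum stand against the reactant minimum?

A convention comes ahead of any energy: energies are given in electronic energy at B3LYP-D3(BJ)/def2-SVP in the gas phase, unless something else is named, and a barrier is counted from the minimum at the reactant end of the path.

The shifts are taken before the heights. What happens when the dispersion term is left off and the basis set is kept? The calculation gives a plain reply: set against B3LYP-D3(BJ)/def2-SVP, B3LYP/def2-SVP//B3LYP-D3(BJ)/def2-SVP moves the barrier, counted from the minimum at the reactant end of the path, by 0.4 kcal/mol, which counts as about the same, both in electronic energy in the gas phase.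

What happens on going to another functional with the triple-zeta basis set? Here, set against B3LYP-D3(BJ)/def2-SVP, M06-2X/def2-TZVP//B3LYP-D3(BJ)/def2-SVP moves the barrier, counted from the minimum at the reactant end of the path, by 0.5 kcal/mol, which counts as about the same, both in electronic energy in the gas phase.

And for the remaining level? There, set against B3LYP-D3(BJ)/def2-SVP, ωB97M-V/def2-TZVP//B3LYP-D3(BJ)/def2-SVP moves the barrier, counted from the minimum at the reactant end of the path, by 0.1 kcal/mol, which counts as about the same, both in electronic energy in the gas phase.

Now the heights themselves, in the same order of levels. According to the calculations, the barrier in electronic energy above the minimum at the reactant end of the path in the gas phase, always with the saddle point and the minima on both sides as optimised at B3LYP-D3(BJ)/def2-SVP, comes to 54.0 kcal/mol at B3LYP-D3(BJ)/def2-SVP, 54.4 kcal/mol at B3LYP/def2-SVP, 53.5 kcal/mol at M06-2X/def2-TZVP and 54.0 kcal/mol at ωB97M-V/def2-TZVP.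

The reaction energies come next, level by level. At the geometry's own level the calculation gives a reaction energy in electronic energy between the minima at the two ends of the path at B3LYP-D3(BJ)/def2-SVP in the gas phase that comes to 51.2 kcal/mol. With the dispersion term left off it gives a reaction energy in electronic energy between the minima at the two ends of the path at B3LYP/def2-SVP//B3LYP-D3(BJ)/def2-SVP in the gas phase that comes to 51.1 kcal/mol. The next level in the order yields a reaction energy in electronic energy between the minima at the two ends of the path at M06-2X/def2-TZVP//B3LYP-D3(BJ)/def2-SVP in the gas phase that comes to 49.6 kcal/mol. The remaining level yields a reaction energy in electronic energy between the minima at the two ends of the path at ωB97M-V/def2-TZVP//B3LYP-D3(BJ)/def2-SVP in the gas phase that comes to 52.2 kcal/mol.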